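`C/[N+:1]([CH2-:9])=[CH:2]\c1ccc(F)cc1.CS[C:4]#[CH:7]`

What does exchanging the bromo group on C4 of a terminal alkyne for a methylthio group do to its cycloaddition with an ylide?

Both reactions share the ylide `C/[N+:1]([CH2-:9])=[CH:2]\c1ccc(F)cc1`, in which C9 bears the formal negative charge, N1 the formal positive one, and C2 is joined to N1 by a double bond and carries the fluorophenyl ring. Both also share the bond pattern, drawn here for the methylthio member: `C/[N+:1]([CH2-:9])=[CH:2]\c1ccc(F)cc1.CS[C:4]#[CH:7]>>CS[C:4]1=[CH:7][CH2:9][N:1](C)[C@@H:2]1c1ccc(F)cc1`. Two bonds form, C2-C4 and C9-C7, and N1, C2, C4, C7 and C9 end up in a ring of five atoms. C2-N1 drops to a single bond, and C4-C7, drawn triple in the alkyne, is drawn double in the ring.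

Only the alkyne differs: `Br[C:4]#[CH:7]` in the bromo member and `CS[C:4]#[CH:7]` in the methylthio member. The varied group stands directly on C4, an atom that gains a bond in the step. C7 carries a hydrogen in both alkynes. Three questions are open. How high is each barrier? How far has each new bond come at each transition state? Where does each step end?

The barrier comes first. Unless something else is named, an energy here is an electronic energy at ωB97M-V/def2-TZVP on geometries from B3LYP-D3(BJ)/def2-SVP in the gas phase, and a barrier is counted from the separated molecules. The calculation answers for the pair: going from the bromo member to the methylthio member lowers the barrier in electronic energy above the separated molecules at ωB97M-V/def2-TZVP//B3LYP-D3(BJ)/def2-SVP in the gas phase by 1.8 kcal/mol, from -2.5 kcal/mol to -4.3 kcal/mol.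

Now the transition states, for which charges are IAO charges and bond orders are Wiberg bond orders in the IAO basis, at B3LYP-D3(BJ)/def2-SVP. Where on the path do they stand? Here the computed answer is that the transition state is early in both members.

The group stands on C4. The next bond to ask about is therefore the one that reaches C4, C2-C4, and then C9-C7 at the other end of the alkyne. Those two bonds, and the two ylide carbons that make them, can be taken in one comparison: the two members are about the same in the share of its change in bond order that C2-C4 has made, the share of its change in bond order that C9-C7 has made, the charge on C2 and the charge on C9, all at the transition state. Within the bromo member, at the transition state of the bromo member, C9-C7 and C2-C4 are about equally far along.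

That leaves the two alkyne carbons. C4 is the atom that bears the varied group, and in the calculation the charge on C4 at the transition state of the bromo member, -0.21 e, is more positive than that at the transition state of the methylthio member, -0.25 e. Its neighbour C7 shows a charge of -0.25 e on C7 at the transition state of the bromo member, beside a charge of -0.27 e on C7 at the transition state of the methylthio member.

The last open question concerns the ring once it has closed. For the end of the step, the reaction energy in electronic energy between the separate, relaxed molecules of the two sides at ωB97M-V/def2-TZVP//B3LYP-D3(BJ)/def2-SVP in the gas phase for the methylthio member, -90.3 kcal/mol, is higher than that for the bromo member, -97.1 kcal/mol.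

One further comparison remains, with the method behind the geometries: the barrier in electronic energy above the separated molecules at B3LYP-D3(BJ)/def2-SVP in the gas phase for the bromo member, -4.2 kcal/mol, is higher than that for the methylthio member, -6.4 kcal/mol.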